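In the azide `C[Si](C)(C)C[N:9]=[N+:1]=[N-:4]`, N9 bears a methylene carbon that carries a trimethylsilyl group, and N9 is joined to the central nitrogen N1, which is joined to the terminal nitrogen N4. In the nitrile `FC(F)(F)[C:6]#[N:8]`, the cyano carbon C6 bears a trifluoromethyl group and is triply bonded to N8. The product side is the single molecule `C[Si](C)(C)C[n:9]1[n:1][n:4][n:8][c:6]1C(F)(F)F`. The step drawn here, read from left to right, is a 1,3-dipolar cycloaddition of an organic azide to a cyano group. Two new bonds appear on the product side: N9-C6 forms between the substituted azide nitrogen and the cyano carbon, and N4-N8 forms between the terminal azide nitrogen and the cyano nitrogen. No bond is drawn as broken. C6-N8 is drawn triple in the nitrile and as a ring bond in the product. The azide is drawn with a formal positive charge on N1 and a formal negative charge on N4, whereas the product is drawn with no formal charges. The new ring is a tetrazole, with five atoms: four nitrogens and one carbon. The methylene carbon and the trifluoromethyl group stand on adjacent ring atoms, N9 and C6. Each reaction energy is taken between the separate, relaxed molecules of the two sides; the geometries come from B3LYP-D3(BJ)/def2-SVP and stay the same at both levels; the energies are electronic, in the gas phase. This step's reaction energy reads -36.4 kcal/mol at B3LYP/def2-SVP and -42.8 kcal/mol at B3LYP-D3(BJ)/def2-SVP, a shift of -6.4 kcal/mol. Among the 31 steps counted for this class, shifts run from -8.5 kcal/mol to -5.7 kcal/mol in eight cases of ten, with a median of -6.8 kcal/mol; among those counted, this step lies inside that span. For a further step of this class, the class's rule gives that step's reaction energy at B3LYP-D3(BJ)/def2-SVP as the one at B3LYP/def2-SVP less 6.8 kcal/mol, give or take 1.7 kcal/mol (how far that span reaches from its median); that margin is on the change of level alone. This step by the rule: -36.4 kcal/mol less 6.8 kcal/mol comes to -43.2 kcal/mol; the value computed at B3LYP-D3(BJ)/def2-SVP is -42.8 kcal/mol, 0.4 kcal/mol away, inside the margin; taken over unchanged, the value at B3LYP/def2-SVP would lie 6.4 kcal/mol from the one at B3LYP-D3(BJ)/def2-SVP.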